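Which groups sit on the reacting atoms of `C[CH:6]=[N+:7]=[N-:5].C/[CH:2]=[CH:3]/C1CCCC1>>C[C@@H:6]1[N:7]=[N:5][C@H:2](C)[C@H:3]1C1CCCC1`? In the diazo compound, C6 carries a methyl group and one hydrogen, and it is bonded to the central nitrogen N7, with N5 at the terminal position. In the alkene, C2 carries a methyl group and C3 carries a cyclopentyl ring, and the two substituents stand trans across the double bond.

Which bonds must change? C6-C3 forms and N5-C2 forms, so a ring closes; the product is a five-membered ring of C6, N7, N5, C2 and C3. C6-N7 drops to a single bond, and C3-C2 drops to a single bond. The step drawn here, read from left to right, is a 1,3-dipolar cycloaddition of a diazo compound to an alkene.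

How hard should this be, judged from the structures alone? The forecaster reasoned that the alkene offered no electron-withdrawing substituent to lower its empty orbital. It reasoned that the reaction would then rest on the intrinsic reactivity of the diazo group. The forecaster expected both alkene carbons to lose planarity against their substituents. It judged that a trans-disubstituted alkene would therefore meet a barrier above that of a monosubstituted one. For the energy of the whole step, the forecaster reasoned that two new single bonds would outweigh the carbon-carbon pi bond and the cumulated diazo system. It expected the new ring and the eclipsed substituents around it to trim that gain.

How high does the barrier come out? The level is ωB97M-V/def2-TZVP//B3LYP-D3(BJ)/def2-SVP in the gas phase, the energies are given in electronic energy and a barrier is counted from the separated molecules, unless something else is named. On that footing the calculation arrives at a barrier that comes to 16.4 kcal/mol in electronic energy above the separated molecules at ωB97M-V/def2-TZVP//B3LYP-D3(BJ)/def2-SVP in the gas phase. The blind forecast of 24.0 kcal/mol for the barrier in electronic energy above the separated molecules at ωB97M-V/def2-TZVP//B3LYP-D3(BJ)/def2-SVP in the gas phase came out 7.6 kcal/mol too high.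

From where is that climb counted? The separated molecules are one starting point, and the complex of the two partners is another. The second starting point yields a barrier that comes to 19.7 kcal/mol in electronic energy above the complex of the two partners at ωB97M-V/def2-TZVP//B3LYP-D3(BJ)/def2-SVP in the gas phase. Counted from the complex of the two partners the barrier in electronic energy at B3LYP-D3(BJ)/def2-SVP in the gas phase is 4.6 kcal/mol higher than counted from the separated molecules. The depth of the complex is no sharp number here: in a double-zeta basis close partners borrow each other's basis functions, and that lowers both the complex and the transition state by a few kcal/mol against the separated molecules.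

What do other levels make of the same geometries? On the geometries optimised at B3LYP-D3(BJ)/def2-SVP, the saddle point's and those of the minima on both sides, the barrier in electronic energy above the separated molecules in the gas phase comes to 12.8 kcal/mol at B3LYP-D3(BJ)/def2-SVP, 11.4 kcal/mol at B3LYP-D3(BJ)/6-31G(d), 15.5 kcal/mol at B3LYP-D3(BJ)/def2-TZVP, 15.6 kcal/mol at ωB97X-D/def2-SVP and 16.4 kcal/mol at ωB97M-V/def2-TZVP. Against the geometry's own level, from B3LYP-D3(BJ)/def2-SVP to B3LYP-D3(BJ)/6-31G(d)//B3LYP-D3(BJ)/def2-SVP the barrier, counted from the separated molecules, falls by 1.4 kcal/mol; both barriers are in electronic energy in the gas phase. Next, from B3LYP-D3(BJ)/def2-SVP to B3LYP-D3(BJ)/def2-TZVP//B3LYP-D3(BJ)/def2-SVP the barrier, counted from the separated molecules, rises by 2.7 kcal/mol; both barriers are in electronic energy in the gas phase. Then from B3LYP-D3(BJ)/def2-SVP to ωB97X-D/def2-SVP//B3LYP-D3(BJ)/def2-SVP the barrier, counted from the separated molecules, rises by 2.8 kcal/mol; both barriers are in electronic energy in the gas phase.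

What does a continuum around the molecules do to the barrier? The barrier, counted from the separated molecules, moves by 0.8 kcal/mol on the way from the gas phase into a conductor-like polarizable continuum model of acetonitrile, at B3LYP-D3(BJ)/def2-SVP, in electronic energy: the two values count as about the same. In the second model, the barrier, counted from the separated molecules, moves by 0.6 kcal/mol on the way from the gas phase into the SMD (solvation model based on density) continuum model of acetonitrile, at B3LYP-D3(BJ)/def2-SVP, in electronic energy: the two values count as about the same. With the other solvent, the barrier, counted from the separated molecules, moves by 0.5 kcal/mol on the way from the gas phase into a conductor-like polarizable continuum model of toluene, at B3LYP-D3(BJ)/def2-SVP, in electronic energy: the two values count as about the same. Its second model brings the last case: the barrier, counted from the separated molecules, moves by 0.8 kcal/mol on the way from the gas phase into the SMD (solvation model based on density) continuum model of toluene, at B3LYP-D3(BJ)/def2-SVP, in electronic energy: the two values count as about the same.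

Where does the step lead? The path ends in a -38.4 kcal/mol reaction energy in electronic energy between the minima at the two ends of the path at ωB97M-V/def2-TZVP//B3LYP-D3(BJ)/def2-SVP in the gas phase. The geometries' level gives a -30.5 kcal/mol reaction energy in electronic energy between the minima at the two ends of the path at B3LYP-D3(BJ)/def2-SVP in the gas phase. The two sides stand at a -42.5 kcal/mol reaction energy in electronic energy between the separate, relaxed molecules of the two sides at ωB97M-V/def2-TZVP//B3LYP-D3(BJ)/def2-SVP in the gas phase. The blind forecast of -35.0 kcal/mol for the reaction energy in electronic energy between the separate, relaxed molecules of the two sides at ωB97M-V/def2-TZVP//B3LYP-D3(BJ)/def2-SVP in the gas phase came out 7.5 kcal/mol too high.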